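Start at the reactant end of the path, with every bond still as drawn in `C[Se@@](=O)C(C)(C)CC1CCC1`. The whole step, with labels: `C[Se@@:6](=[O:5])[C:4](C)(CC1CCC1)[CH3:7]>>C[Se:6][OH:5].C[C:4](CC1CCC1)=[CH2:7]`. As drawn, from left to right, this step is a selenoxide syn elimination.

Se6 carries a methyl group, the oxygen O5 and the carbon C4. C4 is quaternary: besides Se6 it carries C7, a second methyl group and a methylene group. That methylene group leads to a ring of four carbons, and no bond of the ring changes. C7 is itself a methyl group, and H7 is one of its three hydrogens. C7 and O5 are joined only through C4 and Se6 in the drawing.

Now compare the two sides. H7 leaves C7 and ends up on O5, so H7-O5 forms and H7-C7 breaks. C4-Se6 breaks as well, so the molecule comes apart into two products. One is `C[Se:6][OH:5]`, where Se6 keeps its methyl group and O5, Se6-O5 drops to a single bond, and O5 now carries the former H7. The other is `[CH2:7]=[C:4](C)CC1CCC1`, where C7-C4 rises to a double bond and C7 has become a methylene end.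

Conventions for these notes: the level is B3LYP-D3(BJ)/def2-SVP in the gas phase, the energies are given in electronic energy and a barrier is counted from the minimum at the reactant end of the path, unless something else is named. For the bonds, the bond orders are of Wiberg's kind, in the IAO basis.

The three bonds to watch are H7-O5, H7-C7 and C4-Se6. 26% of the way along the stretch of the path in which the bonds change, the electronic energy at B3LYP-D3(BJ)/def2-SVP in the gas phase lies 9.6 kcal/mol above the minimum at the reactant end of the path; H7-O5 measures 1.83 Å (bond order 0.09), H7-C7 measures 1.12 Å (0.85), C4-Se6 measures 2.37 Å (0.64). The path runs in one stage.

Where does the transition state lie? The transition state is reached at 55% of the stretch of the path in which the bonds change. How high does it stand? The climb comes out as a 16.5 kcal/mol barrier at B3LYP-D3(BJ)/def2-SVP in the gas phase, in electronic energy, above the minimum at the reactant end of the path. Beside it stands a 24.9 kcal/mol barrier at ωB97M-V/def2-TZVP//B3LYP-D3(BJ)/def2-SVP in the gas phase, in electronic energy, above the minimum at the reactant end of the path.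

How far have the three bonds moved at that point? The three forming and breaking bonds have made 46% of their change in bond order at the transition state, on average: by that measure (under 40% early, over 60% late) it is central; where it lies on the way, in per cent of the stretch, is another measure.

Do H7-C7 and H7-O5 change together or one after the other? Along the path H7-C7 and H7-O5 change together. And at the transition state, which of these two has come further? At the transition state, H7-C7 and H7-O5 are about equally far along. Where along the stretch does C4-Se6 reach the middle of its change? C4-Se6 reaches half of its change at 54% of the stretch of the path in which the bonds change.

Past the transition state, the atoms to look at are again H7, C7, O5, C4 and Se6. 74% of the way along the stretch of the path in which the bonds change, the electronic energy at B3LYP-D3(BJ)/def2-SVP in the gas phase lies 5.6 kcal/mol above the minimum at the reactant end of the path; H7-O5 measures 1.00 Å (bond order 0.75), H7-C7 measures 1.75 Å (0.12), C4-Se6 measures 2.70 Å (0.13). The path goes on beyond the point at 74% of that stretch: the energy there is still 11.9 kcal/mol above the minimum at the product end of the path. For the whole step, the calculation gives a -6.3 kcal/mol reaction energy at B3LYP-D3(BJ)/def2-SVP in the gas phase, in electronic energy, between the minima at the two ends of the path.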